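`O=[C:9]=[C:6](F)F.CC(C)([N+](=O)[O-])[C:2]#[CH:4]`

The bonds you have to make are C6-C2 and C9-C4, and you will find both in the reaction as drawn: `O=[C:9]=[C:6](F)F.CC(C)([N+](=O)[O-])[C:2]#[CH:4]>>CC(C)([N+](=O)[O-])[C:2]1=[CH:4][C:9](=O)[C:6]1(F)F`. As drawn, from left to right, this step is a [2+2] cycloaddition of a ketene with an alkyne to a cyclobutenone.

Start with the left-hand partner, `O=[C:9]=[C:6](F)F`. C9 carries the oxygen and is doubly bonded to C6, and C6 carries both fluorines. Now take the other partner, `[CH:4]#[C:2]C(C)(C)[N+](=O)[O-]`. C4 is the terminal carbon of the triple bond and carries the one hydrogen. C2 is its neighbour, and C2 is joined to a carbon bearing two methyl groups and the nitro group. What do you have to do to these atoms? Pair C6 with C2 and C9 with C4. Now look at the product, `CC(C)([C:2]1=[CH:4][C:9](=O)[C:6]1(F)F)[N+](=O)[O-]`. It holds a four-membered ring. On the way, C6-C9 drops to a single bond. C4-C2 is drawn triple on the left and double on the right. The fluorines stay on C6, the hydrogen stays on C4, and the oxygen stays on C9. How all this runs is still open, so let us follow the path.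

You need two conventions for that. The level is B3LYP-D3(BJ)/def2-SVP in the gas phase, the energies are given in electronic energy and a barrier is counted from the complex of the two partners, unless something else is named. By bond order is meant the Wiberg bond order in the IAO basis, by charge the IAO charge.

Where does the transition state lie? 16% of the stretch of the path in which the bonds change lies before the transition state. How high does it stand? The calculation gives a barrier of 7.3 kcal/mol at B3LYP-D3(BJ)/def2-SVP in the gas phase, in electronic energy, above the complex of the two partners. Beside it stands a barrier of 10.2 kcal/mol at ωB97M-V/def2-TZVP//B3LYP-D3(BJ)/def2-SVP in the gas phase, in electronic energy, above the complex of the two partners.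

How far have the bond changes come at that transition state? Judged by how far the bond changes have come at the transition state, 21% on average (under 40% early, over 60% late), the transition state is early; the per cent of the stretch says where it lies on the way, which is another measure. Which of the two new bonds stands further on at that point? At the transition state, C6-C2 is less advanced than C9-C4. Do C9-C4 and C6-C2 change together or one after the other? Along the path C9-C4 changes before C6-C2. Where does each reach the midpoint of its change? C9-C4 reaches half of its change at 21% of the stretch of the path in which the bonds change, and C6-C2 reaches half of its change at 63% of that stretch. The path runs in two stages through a single transition state, with no minimum between them.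

Now look at C9 and C4, the pair at the oxygen-bearing end, and at C6 and C2 beside them. 25% of the way along the stretch of the path in which the bonds change, the electronic energy at B3LYP-D3(BJ)/def2-SVP in the gas phase lies 4.8 kcal/mol above the complex of the two partners; C6-C2 measures 2.77 Å (bond order 0.19), C9-C4 measures 1.68 Å (0.65).

Stay with the same four atoms, with C6 carrying its two fluorines and C2 its substituted carbon. 100% of the way along that stretch, the energy lies at -41.8 kcal/mol; C6-C2 measures 1.68 Å (bond order 0.87), C9-C4 measures 1.49 Å (1.01).

From the point at 100% of that stretch the energy has 29.4 kcal/mol yet to fall to the minimum at the product end of the path. The calculation finds a -71.2 kcal/mol reaction energy at B3LYP-D3(BJ)/def2-SVP in the gas phase, in electronic energy, between the minima at the two ends of the path.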